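`COC(=O)[c:2]1[cH:8][cH:5][cH:3]oc1=O` is a six-membered ring with one ring oxygen. Its C2 carries the ester group and stands next to the ring carbonyl carbon, and its C3 stands next to the ring oxygen. C5 and C8 link C3 back to C2. In `C/[CH:6]=[CH:1]/Cl`, C1 carries the chlorine and C6 carries the methyl group.

The reaction as drawn is `COC(=O)[c:2]1c(=O)o[cH:3][cH:5][cH:8]1.C/[CH:6]=[CH:1]/Cl>>COC(=O)[C@@:2]12C(=O)O[C@@H:3]([CH:5]=[CH:8]1)[C@H:1](Cl)[C@H:6]2C`. The step drawn here, read from left to right, is a Diels-Alder reaction of a 2-pyrone with an alkene. Two bonds form, C2-C6 and C3-C1. C6-C1 drops to a single bond, and C8-C5 rises to a double bond.

The forecaster judged that the pyrone ring would be an electron-poor diene and that the alkene would be mildly activated. It reasoned that these partners would lack strong complementarity and that giving up the stabilisation of the ring would push the barrier up. It concluded that dispersion in the compact transition state would pull the barrier somewhat back.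

The forecaster reasoned that C2-C6 would lag, since C2 would become quaternary and C6 would bear the methyl group. The forecaster expected C3-C1 to be the more advanced bond, because C3 should have a large frontier-orbital coefficient.

The forecaster expected both bonds to form in a single kinetic stage with no intermediate. It expected a transition state roughly midway along the path.

Now to the calculation. Throughout, the level is B3LYP-D3(BJ)/def2-SVP in the gas phase and the energies are given in electronic energy, unless something else is named; a barrier is counted from the complex of the two partners. Bond orders are Wiberg bond orders in the IAO basis.

The atoms to watch are C2 and C6, and C3 and C1. 23% into the stretch of the path in which the bonds change, the electronic energy at B3LYP-D3(BJ)/def2-SVP in the gas phase stands at 19.3 kcal/mol above the complex of the two partners; C2-C6 is 2.50 Å long (bond order 0.12), C3-C1 is 2.42 Å long (0.14).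

Where does the transition state lie? The transition state lies at 47% of the stretch of the path in which the bonds change.

How high is the barrier? The calculation gives a 27.3 kcal/mol barrier in electronic energy above the complex of the two partners at ωB97M-V/def2-TZVP//B3LYP-D3(BJ)/def2-SVP in the gas phase. Beside it stands a 25.8 kcal/mol barrier in electronic energy above the complex of the two partners at B3LYP-D3(BJ)/def2-SVP in the gas phase. The blind forecast of 24.0 kcal/mol for the barrier in electronic energy above the complex of the two partners at B3LYP-D3(BJ)/def2-SVP in the gas phase lies 1.8 kcal/mol under the calculated value and counts as a hit.

The shape of the path comes next. The blind forecast that the path would run in one stage holds: the path runs in one stage.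

On the position of the saddle point, the blind forecast that the transition state would be central holds: judged by how far the bond changes have come at the transition state, 40% on average (under 40% early, over 60% late), the transition state is central; the per cent of the stretch says where it lies on the way, which is another measure.

Do C3-C1 and C2-C6 change together or one after the other? The blind forecast that C3-C1 would change before C2-C6 along the path has the numbers leaning in its favour: they put C3-C1 ahead, though not by enough on every measure for a firm call.

Back to C2-C6 and C3-C1. 95% into the stretch of the path in which the bonds change, the electronic energy at B3LYP-D3(BJ)/def2-SVP in the gas phase stands at 5.0 kcal/mol below the complex of the two partners; C2-C6 is 1.81 Å long (bond order 0.82), C3-C1 is 1.59 Å long (0.94).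

At 95% of that stretch the path is not yet at its end: the energy there lies 11.9 kcal/mol above the minimum at the product end of the path. The whole step has a reaction energy of -16.9 kcal/mol in electronic energy between the minima at the two ends of the path at B3LYP-D3(BJ)/def2-SVP in the gas phase. B3LYP-D3(BJ)/def2-SVP puts this step's reaction energy too high: on the same geometries ωB97M-V/def2-TZVP gives -25.6 kcal/mol.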